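Notes to self on one step: `Br[C:9]([CH:2]=[CH2:4])=[CH2:3].O=[N+]([O-])c1ccc(C[CH:6]=[O:8])cc1>>O=[N+]([O-])c1ccc(C[C@@H:6]2[CH2:3][C:9](Br)=[CH:2][CH2:4][O:8]2)cc1`.

The forecaster reasoned that the polarised carbonyl should make its carbon the better acceptor. It expected the bromine to polarise the diene so that the neighbouring diene end would attack that carbon.

Now the drawing, read plainly. As drawn, from left to right, this step is a hetero-Diels-Alder reaction of a diene with a heterodienophile. Partner A is `[CH2:4]=[CH:2][C:9](=[CH2:3])Br`, which bears C2, C3, C4 and C9, and partner B is `[O:8]=[CH:6]Cc1ccc([N+](=O)[O-])cc1`, which bears C6 and O8. In partner A, C9 carries the bromine and is double-bonded to C3, C2 is double-bonded to C4, and a single bond joins C9 to C2. C3 and C4 are therefore the two ends of the diene. In partner B, C6 is the aldehyde carbon and O8 is its oxygen. A methylene group links C6 to a benzene ring, and the nitro group stands para to that link. Two bonds form, C3-C6 and C4-O8, and the product has a ring of six atoms: C6, C3, C9, C2, C4 and O8. In that drawn ring, C6-O8 drops to a single bond, C3-C9 and C2-C4 drop to single bonds, and C9-C2 rises to a double bond.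

Back to the forecast. The forecaster expected both new bonds to form in one concerted event, but in very unequal measure. The forecaster pictured C3-C6 as fairly developed at the transition state and C4-O8 as still long. The forecaster argued that an unactivated aldehyde and a simple diene should react slowly without a Lewis acid. The cost of bringing two molecules together should add to the barrier. The nitro group should help only slightly, with a methylene spacer and a ring between it and the carbonyl. The forecaster concluded that a slow step with a limited energy release should have a central transition state.

Now the calculation, geometry to begin with. On this endo path the reacting atoms form a ring of six atoms. The optimised structure has C3-C6 measuring 2.01 Å at the transition state, and the forecast of 2.05 Å for C3-C6 turned out 0.04 Å too long, which counts as a hit. On the oxygen side the saddle point shows C4-O8 measuring 2.09 Å. The forecast of 2.60 Å for C4-O8 turned out 0.51 Å too long. For scale, the finished ring has C3-C6 measuring 1.54 Å at the product end of the path and C4-O8 measuring 1.41 Å.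

Lengths alone leave out the electronic side of the bonds. For bonds and atoms from here on, the charges are IAO charges and the bond orders are of Wiberg's kind, in the IAO basis, at B3LYP-D3(BJ)/def2-SVP. The saddle point shows a C3-C6 bond order of 0.49 at the transition state and a C4-O8 bond order of 0.32. The four-carbon frame of the diene shows a C9-C2 bond order of 1.38, a C3-C9 bond order of 1.38 and a C2-C4 bond order of 1.50. The carbonyl shows a C6-O8 bond order of 1.44. Counted as progress, C3-C6 has made 50% of its change in bond order, and C4-O8 has made 33% of its change in bond order. The two forming bonds have made 42% of their change in bond order on average. At the transition state, C3-C6 is further along than C4-O8. The blind forecast that the transition state would be central holds: the saddle point is central. Along the whole route, the path has a single stage.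

Charges next, each atom at the start beside the same atom at the saddle point. The carbonyl carbon carries 0.28 e on C6 at the reactant end of the path and then 0.17 e on C6 at the transition state. Its oxygen carries -0.37 e on O8 at the reactant end of the path and then -0.46 e on O8 at the transition state. The diene end facing the oxygen carries -0.26 e on C4 at the reactant end of the path and then -0.13 e on C4 at the transition state. The diene end facing the carbonyl carbon carries -0.30 e on C3 at the reactant end of the path and then -0.30 e on C3 at the transition state.

On to the energies. For everything from here on, what follows is free energy (harmonic, 1 M) at ωB97M-V/def2-TZVP on geometries from B3LYP-D3(BJ)/def2-SVP in the gas phase, with each barrier counted from the separated molecules, wherever nothing else is named. Which frontier pairing sits closer? The gap from the HOMO of partner A to the LUMO of partner B at B3LYP-D3(BJ)/def2-SVP, 4.2 eV, is smaller than the gap from the HOMO of partner B to the LUMO of partner A at B3LYP-D3(BJ)/def2-SVP, 6.2 eV.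

Next comes the bill for deforming the two molecules. The electronic distortion energy of partner B at B3LYP-D3(BJ)/def2-SVP in the gas phase, 15.3 kcal/mol, is smaller than that of partner A, 26.7 kcal/mol. Against that bill stands an electronic interaction energy of -25.2 kcal/mol between the two distorted partners at the transition state at B3LYP-D3(BJ)/def2-SVP in the gas phase. The 26.7 kcal/mol of electronic energy to distort partner A, the 15.3 kcal/mol of electronic energy to distort partner B and the electronic interaction energy of -25.2 kcal/mol between them add up to the barrier of 16.8 kcal/mol in electronic energy above the separated molecules at B3LYP-D3(BJ)/def2-SVP in the gas phase.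

Between the two ends of the step lies a reaction energy that comes to -11.1 kcal/mol in free energy (harmonic, 1 M) between the separate, relaxed molecules of the two sides at ωB97M-V/def2-TZVP//B3LYP-D3(BJ)/def2-SVP in the gas phase. For the top of the profile, the calculation has a 38.2 kcal/mol barrier in free energy (harmonic, 1 M) above the separated molecules at ωB97M-V/def2-TZVP//B3LYP-D3(BJ)/def2-SVP in the gas phase. The blind forecast of 38.0 kcal/mol for the barrier in free energy (harmonic, 1 M) above the separated molecules at ωB97M-V/def2-TZVP//B3LYP-D3(BJ)/def2-SVP in the gas phase turned out 0.2 kcal/mol too low, which counts as a hit.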